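I start at the reactant end, with every bond still as drawn. The molecule is `[CH2:6]=[CH:5][CH2:4][S:3][CH:1]=[CH2:2]`. I read the chain. C6 is doubly bonded to C5. C5 carries the methylene C4. C4 hangs on the sulfur S3. S3 is bonded to C1, and C1 is doubly bonded to C2. That is six atoms in a row, with a double bond at each end and sulfur inside.

Now the target, `[CH2:6]([CH:5]=[CH2:4])[CH2:2][CH:1]=[S:3]`. I compare bond by bond. C2-C6 forms. S3-C4 breaks. C1-S3 rises to a double bond. C4-C5 rises to a double bond. C2-C1 drops to a single bond. C5-C6 drops to a single bond. Six bonds change, and the six reacting atoms make a ring at the transition state, of chair shape.

I write down my questions. How high is the top of the path? Where on the path does the top lie? Do the bond changes come in one stage or in several? Where do C2-C6 and S3-C4 stand at points along the way?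

I need conventions. In what comes next, energies are given in electronic energy at B3LYP-D3(BJ)/def2-SVP in the gas phase, unless something else is named, and a barrier is counted from the minimum at the reactant end of the path. Also, the bond orders are of Wiberg's kind, in the IAO basis and the charges are IAO charges.

I walk forward. I keep my eye on the two ends of the chain, C2 and C6, and on the link from sulfur to C4. The calculation gives a point on the ascending side: at 26% of the stretch of the path in which the bonds change the electronic energy at B3LYP-D3(BJ)/def2-SVP in the gas phase is 13.7 kcal/mol above the minimum at the reactant end of the path, with C2-C6 at 2.48 Å (bond order 0.13), S3-C4 at 2.09 Å (0.77).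

Next I look for the top. What distance separates C2 and C6 there, and what is left between S3 and C4? By the calculation, at 50% of that stretch the energy is 20.6 kcal/mol, with C2-C6 at 2.15 Å (bond order 0.41), S3-C4 at 2.35 Å (0.45). On its place, the transition state lies at 50% of the stretch of the path in which the bonds change. And judged by how far the bond changes have come, the transition state is central.

How high is that? For the climb the calculation gives a barrier of 20.6 kcal/mol in electronic energy above the minimum at the reactant end of the path at B3LYP-D3(BJ)/def2-SVP in the gas phase. On the same geometry, the second method gives a barrier of 26.9 kcal/mol in electronic energy above the minimum at the reactant end of the path at ωB97M-V/def2-TZVP//B3LYP-D3(BJ)/def2-SVP in the gas phase.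

Now the question of stages. The calculation finds that along the path the bonds change in one stage. For each of the two bonds I ask for its own midpoint. For the new bond, C2-C6 is half changed at 54% of the stretch of the path in which the bonds change. For the bond to sulfur, S3-C4 is half changed at 48% of that stretch.

I go on to the product end. Here I look at the same two pairs of atoms again, and at the energy that remains. Close to the end, at 97% of the stretch of the path in which the bonds change the electronic energy at B3LYP-D3(BJ)/def2-SVP in the gas phase is 2.9 kcal/mol above the minimum at the reactant end of the path, with C2-C6 at 1.59 Å (bond order 0.92), S3-C4 at 2.85 Å (0.06).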